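`C[Se@:8](=[O:7])[C@:1](C)(c1ccccc1)[CH3:2]`

Selenium Se8 in the selenoxide carries a methyl group and the oxygen O7, and its third partner is C1. C1 carries a phenyl ring and two methyl groups, and the carbon of one of these methyl groups is C2, which bears H2 among its three hydrogens. The step as drawn: `C[Se@:8](=[O:7])[C@:1](C)(c1ccccc1)[CH3:2]>>C[Se:8][OH:7].C[C:1](c1ccccc1)=[CH2:2]`. The step drawn here, read from left to right, is a selenoxide syn elimination. On the left stands one molecule, on the right two. One product is a small selenium compound: a methyl group on Se8, Se8 bonded to O7, and O7 carrying the former H2. The other product is an alkene, with a phenyl ring and a methyl group on C1 and a methylene end at C2. The new bond is H2-O7, and O7 carries no hydrogen in the selenoxide. H2 passes from C2 to O7, and H2-C2 breaks. C1-Se8 breaks as well, which parts the carbon skeleton from the selenium. C2-C1 rises to a double bond. The bond between selenium and oxygen is drawn double on the left and single on the right. Both levels are run on one set of geometries, from B3LYP-D3(BJ)/def2-SVP; the energies are electronic, in the gas phase; reaction energies are differences between the separate, relaxed molecules of the two sides. The reaction energy of this step is -7.5 kcal/mol at B3LYP/def2-SVP, 3.3 kcal/mol at B3LYP-D3(BJ)/def2-SVP: the reaction energy shifts by +10.8 kcal/mol; the two levels give the reaction energy opposite signs. For this class (99 counted steps), the same change of level shifts the reaction energy by +8.2 kcal/mol in the median, by +6.4 kcal/mol to +11.7 kcal/mol in eight of ten; this step, one of those counted, lies inside that span. Given a further step of the class, the class's rule gives that step's reaction energy at B3LYP-D3(BJ)/def2-SVP as the one at B3LYP/def2-SVP plus 8.2 kcal/mol, give or take 3.5 kcal/mol, that span's farthest reach from its median; it is the shift's spread that the margin measures: how near either level comes to the true value is another matter. On this step: -7.5 kcal/mol plus 8.2 kcal/mol gives 0.7 kcal/mol, where B3LYP-D3(BJ)/def2-SVP gives 3.3 kcal/mol; the two values lie 2.6 kcal/mol apart, inside the margin.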